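`CO[c:3]1[cH:8][cH:7]o[cH:1]1.C[N:5]=[O:9]>>CO[C:3]1=[CH:8][C@H:7]2O[C@@H:1]1[O:9][N:5]2C`

`Br[c:3]1[cH:8][cH:7]o[cH:1]1.C[N:5]=[O:9]>>C[N:5]1[C@@H:7]2O[C@@H:1]([C:3](Br)=[CH:8]2)[O:9]1`

The two reactions shown share their class: either one, taken from left to right as drawn, is a hetero-Diels-Alder reaction of a diene with a heterodienophile.

The single change between the two structures is the group on C3: the methoxy member carries a methoxy group there, the bromo member a bromine atom. On the left-hand side of each reaction stand two molecules: a furan ring with that group on C3, and a nitroso partner with a methyl group on N5 and a double bond from N5 to O9. On the right-hand side stands one bicyclic molecule. It has two bonds that the left-hand side lacks: C7-N5 forms at one ring carbon and C1-O9 forms at the other, so the N5-O9 unit spans C7 and C1. No pair of atoms loses its bond outright; double bonds are what is gone. C7-C8 and C3-C1 each drop to a single bond, N5-O9 drops to a single bond, and C8-C3 rises to a double bond. The changed group sits on C3 on both sides. C3 is itself an end of C3-C1 and of C8-C3, and it stands next to C1, an end of the new C1-O9 bond. From C7 it stands two bonds off, with C8 between them.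

For both members the reaction energy is taken between the separate, relaxed molecules of the two sides, right-hand side less left-hand side; a difference of 1.0 kcal/mol or less is too close to call; above that, the lower reaction energy is the more negative or less positive one; gas phase and electronic energy are common to the four reaction energies; the structures of reactants and products were optimised once, at B3LYP-D3(BJ)/def2-SVP, and both levels use them.

At B3LYP/def2-SVP, -4.1 kcal/mol is computed as the reaction energy of the methoxy member, -0.1 kcal/mol as that of the bromo member: a difference of 4.0 kcal/mol, and the methoxy member lies lower.

At B3LYP-D3(BJ)/def2-SVP the methoxy member shows a reaction energy of -9.2 kcal/mol, the bromo member one of -5.3 kcal/mol; the two differ by 3.9 kcal/mol, with the methoxy member the lower.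

The difference, the bromo member's reaction energy less the methoxy member's, is itself a reaction energy: that of a formal exchange, the bromo member's reaction run forwards and the methoxy member's run backwards.

From B3LYP/def2-SVP to B3LYP-D3(BJ)/def2-SVP, -5.1 kcal/mol is the shift of the methoxy member's reaction energy and -5.2 kcal/mol that of the bromo member's: the difference goes from +4.0 kcal/mol to +3.9 kcal/mol, a change of 0.1 kcal/mol.

For this class the count runs over 1,499 pairs, which draw on 1,358 reactions: one reaction energy shifts by 6.8 kcal/mol and a pair's difference by 0.4 kcal/mol (median sizes); in eight pairs out of ten the difference changes by 1.3 kcal/mol at most; 1,148 pairs can be ranked at B3LYP/def2-SVP, and at B3LYP-D3(BJ)/def2-SVP the ranking is unchanged in 1,013, reversed in 6 and lost, as too close, in 129; the pairs counted for the class include this pair.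

Looking ahead to the next pair of this class, no correction is applied: the difference at B3LYP/def2-SVP is taken over at B3LYP-D3(BJ)/def2-SVP, and eight times out of ten that misses by 1.3 kcal/mol or less; of the 1,148 ranked pairs the ranking survives in 1,013; single reaction energies are shifted at least twice as much, 6.8 kcal/mol against 0.4 kcal/mol in the median; what is measured is the change of level, not the error of either level.

This pair's own difference changes by 0.1 kcal/mol between the two settings, within the rule's 1.3 kcal/mol; the methoxy member stays the lower member, at B3LYP/def2-SVP and at B3LYP-D3(BJ)/def2-SVP.

How often such an estimate holds was counted on some computed cases of the class; for further cases it may hold less often.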